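The bonds to be made and broken are named by the labels in `C[N+:1](C)([O-:6])[CH2:7][CH2:3]C1CCC1>>C[N:1](C)[OH:6].C1CC([CH:3]=[CH2:7])C1`. H3-O6 forms, H3-C3 breaks, C7-N1 breaks, and C3-C7 rises to a double bond. One molecule enters and two leave, so no second reactant has to be brought up. In `C[N+:1](C)([O-:6])[CH2:7][CH2:3]C1CCC1` the nitrogen N1 carries four groups: two methyl groups, the oxygen O6 and the methylene carbon C7. N1 bears a formal positive charge and O6 a formal negative charge. The reactant is an amine oxide, neutral overall. C7 is joined to C3, and C3 carries two hydrogens, of which H3 is the reacting one, along with a cyclobutyl ring. C3 stands two bonds from N1, and O6 is bound directly to N1, so the hydrogen that changes partners stays within one molecule. The four carbons of the cyclobutyl ring bear no labels, and none of their bonds stands among the four that change. The ring stays whole and reappears as the substituent on C3 in `[CH2:7]=[CH:3]C1CCC1`, where C3 and C7 share the double bond and C7 is the terminal methylene. The other product, `C[N:1](C)[OH:6]`, holds N1 with three single bonds and no formal charge, and O6 bound to the former H3. Counted in electron pairs, a lone pair of O6 becomes H3-O6, the pair of H3-C3 becomes the new pair of C3-C7, and the pair of C7-N1 becomes a lone pair on N1. The formal charges on N1 and O6 are absent from both products.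

No structure was relaxed in a solvent: each number there rests on single points at the gas-phase geometries and is set against the gas phase; energies are electronic, at B3LYP-D3(BJ)/def2-SVP, the barrier counted from the minimum at the reactant end of the path; 0.5 kcal/mol or less counts as about the same. The computed path from the amine oxide to the two products has a barrier of 19.4 kcal/mol in the gas phase. For acetonitrile, the conductor-like model raises the barrier by 5.1 kcal/mol; SMD raises it by 3.8 kcal/mol. For toluene, the conductor-like model raises the barrier by 2.7 kcal/mol; SMD raises it by 1.4 kcal/mol. Of the two solvents in the conductor-like model, acetonitrile gives the higher barrier, by 2.4 kcal/mol. The charges are IAO charges. The named atoms are the nitrogen N1, the oxygen O6, the carbons C3 and C7 and the hydrogen H3, and at them H3-O6 forms, H3-C3 and C7-N1 break, and C3-C7 rises to a double bond. At the transition state the named atoms bear 0.13 e less charge, signs aside, than at the reactant end of the path. Of every 100 steps computed alike whose named atoms bear over 0.10 e less charge, signs aside, at the transition state, acetonitrile in the conductor-like model lowers the barrier in 31, leaves it about the same in 36 and raises it in 33: this step is one of the 33 with the higher barrier; in SMD acetonitrile raises this step's barrier. For steps of this kind the more reliable ωB97M-V/def2-TZVP puts the gas-phase barrier about 9 kcal/mol higher than B3LYP-D3(BJ)/def2-SVP does, which would make it about 28 kcal/mol for this step.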